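`C=[C:6](/[CH:3]=[CH:7]\C)[NH2:2]`

An amino group and a methylene end sit on C6, and a methyl group sits on C7, in the reaction `C=[C:6](/[CH:3]=[CH:7]\C)[NH2:2]>>C=[C:6]1[CH-:3][C@@H:7](C)[NH2+:2]1`. The steps classed with this one are steps that start from one molecule, taken from a public data set and computed anew; they share one pattern of bonds with it: a carbon-nitrogen bond forms and a carbon-carbon double bond becomes a single bond. In the steps of one class the same bonds change and the same ones share an atom; the members have at most 10 non-hydrogen atoms. The reactant is an open chain of five carbons with no ring and no formal charge. It carries two carbon-carbon double bonds, one from the methylene end to C6 and one from C3 to C7, and a single bond joins C6 to C3. C3 and C7 each bear one hydrogen, and N2 bears two. The double bond between C3 and C7 is drawn with C6 and the methyl group on the same side. N2 is attached to C6 and stands three bonds from C7 along the chain. In the step, the new bond N2-C7 forms between the amino nitrogen and the carbon that bears the methyl group. This bond closes a ring of four atoms: N2, C6, C3 and C7. C3-C7 drops to a single bond. The product is drawn with two formal charges of opposite sign: N2 now bears a positive charge and C3 a negative one. C7 is now a stereocentre, with a defined configuration as drawn. Gas phase, electronic energies, barriers from the minimum at the reactant end of the path; the geometries come from B3LYP-D3(BJ)/def2-SVP. This step's barrier reads 70.3 kcal/mol at B3LYP-D3(BJ)/def2-SVP and 69.4 kcal/mol at ωB97M-V/def2-TZVP, a move by -0.9 kcal/mol. The class's own record, 96 steps computed alike: a median move of -0.5 kcal/mol, eight of ten from -3.4 kcal/mol to +2.8 kcal/mol: this step lies inside that span. In the median the class hardly moves, by -0.5 kcal/mol: what matters is the allowance; what carries over to a next step computed alike is the barrier at B3LYP-D3(BJ)/def2-SVP plus the class's median, with an allowance of 3.3 kcal/mol, as an estimate of the barrier at ωB97M-V/def2-TZVP: eight of ten or more of the counted steps lay inside. With nothing added this step's barrier at B3LYP-D3(BJ)/def2-SVP lies 0.9 kcal/mol from the one at ωB97M-V/def2-TZVP; the class's median brings it to 69.8 kcal/mol, which is 0.4 kcal/mol off: within the allowance. This step is one of the 96 steps counted.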